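Read the two partners as drawn. The azide `C=CC[N:1]=[N+:9]=[N-:7]` carries an allyl group on N1, with N9 in the middle and N7 at the free end. The enal `C/[CH:6]=[CH:4]/C=O` has a methyl group on C6 and the aldehyde group on C4. In the product `C=CC[N:1]1[N:9]=[N:7][C@H:4](C=O)[C@H:6]1C` N1-C6 forms and N7-C4 forms. The reacting atoms make a ring of five atoms at the transition state, with the aldehyde's carbonyl group s-cis to the reacting C4-C6 double bond.

How high would the climb be, judged from the structures alone? The forecaster reasoned that such an addition is sluggish by nature, since the azide would have to bend and the alkene would give up its conjugation with the aldehyde. It thought that the aldehyde would help the alkene along electronically, but it expected the methyl group on C6 to offset part of that help. The forecaster judged the allyl group on N1 to be a spectator.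

What of the energy of the whole step? The forecaster expected a release of energy, since two new sigma bonds would replace two pi bonds. It reasoned that the lost conjugation and the new ring would trim that release.

Now to the energies, with one convention: what follows is electronic energy at ωB97M-V/def2-TZVP on geometries from B3LYP-D3(BJ)/def2-SVP in the gas phase wherever nothing else is named, with each barrier counted from the separated molecules. For this saddle point the calculation gives a 16.1 kcal/mol barrier in electronic energy above the separated molecules at ωB97M-V/def2-TZVP//B3LYP-D3(BJ)/def2-SVP in the gas phase. On the height of the climb, the blind forecast of 19.0 kcal/mol for the barrier in electronic energy above the separated molecules at ωB97M-V/def2-TZVP//B3LYP-D3(BJ)/def2-SVP in the gas phase lies 2.9 kcal/mol over the calculated value.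

Across the step the calculation finds a -27.9 kcal/mol reaction energy in electronic energy between the separate, relaxed molecules of the two sides at ωB97M-V/def2-TZVP//B3LYP-D3(BJ)/def2-SVP in the gas phase. The blind forecast of -22.0 kcal/mol for the reaction energy in electronic energy between the separate, relaxed molecules of the two sides at ωB97M-V/def2-TZVP//B3LYP-D3(BJ)/def2-SVP in the gas phase lies 5.9 kcal/mol over the calculated value.

From where else can the climb be counted? The two partners form a complex on the way in, and from there the same saddle point stands at a 19.1 kcal/mol barrier in electronic energy above the complex of the two partners at ωB97M-V/def2-TZVP//B3LYP-D3(BJ)/def2-SVP in the gas phase.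

What do other levels make of the same geometries? Side by side, keeping the structures of the saddle point and of the minima on both sides as B3LYP-D3(BJ)/def2-SVP gave them, the barrier in electronic energy above the separated molecules in the gas phase is 8.5 kcal/mol at B3LYP-D3(BJ)/def2-SVP, 8.7 kcal/mol at B3LYP-D3(BJ)/6-31G(d), 11.8 kcal/mol at ωB97X-D/def2-SVP, 18.2 kcal/mol at ωB97X-D/def2-TZVP and 16.1 kcal/mol at ωB97M-V/def2-TZVP. Against the level of the geometry itself, in electronic energy in the gas phase, the change from B3LYP-D3(BJ)/def2-SVP to ωB97X-D/def2-SVP//B3LYP-D3(BJ)/def2-SVP raises the barrier, counted from the separated molecules, by 3.4 kcal/mol. With the other basis, in electronic energy in the gas phase, the change from B3LYP-D3(BJ)/def2-SVP to ωB97X-D/def2-TZVP//B3LYP-D3(BJ)/def2-SVP raises the barrier, counted from the separated molecules, by 9.8 kcal/mol.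

What does a surrounding medium do? For acetonitrile, going from the gas phase to a conductor-like polarizable continuum model of acetonitrile at B3LYP-D3(BJ)/def2-SVP, in electronic energy, raises the barrier, counted from the separated molecules, by 1.9 kcal/mol. For toluene, going from the gas phase to a conductor-like polarizable continuum model of toluene at B3LYP-D3(BJ)/def2-SVP, in electronic energy, raises the barrier, counted from the separated molecules, by 1.2 kcal/mol.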